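Which bonds have to be made and broken in `CC/[N:1]=[CH:2]/[CH:8]=[N+:9]=[N-:5]>>CC[n:1]1[cH:2][cH:8][n:9][n:5]1`, and by how much is the energy of the step corrected?

As drawn, from left to right, this step is a ring closure of an alpha-diazoimine to a 1,2,3-triazole.

N1-N5 is the one bond to be made, and the drawing marks none as broken. N1 is the imine nitrogen of the reactant and carries the ethyl group. N5 is the terminal nitrogen of the diazo group and bears the formal negative charge, while N9 bears the formal positive charge. The reactant is an open chain in which C2-C8 links the imine to the diazo group. The product is a five-membered ring with three nitrogen atoms in a row and no formal charge on any atom. Written with alternating bonds in the ring, N1-C2 and C8-N9 drop to single bonds and C2-C8 rises to a double bond.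

In this class one molecule becomes another; energies, geometries and harmonic frequencies alike come from B3LYP-D3(BJ)/def2-SVP, gas phase; for both reaction energies the reactant side's energy is taken off the product side's: a difference between the reactant and the product, each at its lowest located minimum. The electronic reaction energy of this step, -22.7 kcal/mol, becomes -20.2 kcal/mol with zero-point energy: the correction amounts to +2.5 kcal/mol. With the count of molecules unchanged no vibration is won from free motion or lost to it; each vibration holds zero-point energy even at absolute zero, and the correction comes from how stiff the vibrations are on either side. Class aside, over 14,077 computed steps in which one molecule becomes another, none larger than 26 non-hydrogen atoms, the median correction is 0.0 kcal/mol, four in five from -0.9 kcal/mol to +1.8 kcal/mol; for any such step of a class not counted here the electronic reaction energy stands as the estimate; margin 1.8 kcal/mol. Narrowed to this class (92 counted steps) the median correction is +2.1 kcal/mol and four in five fall between +1.8 kcal/mol and +2.5 kcal/mol; this step's own correction lies at the upper end of that range. The finer rule puts the reaction energy with zero-point energy of a further step of the class at its electronic reaction energy plus 2.1 kcal/mol, margin 0.4 kcal/mol (how far that range reaches from its median); such a margin covers the correction alone and says nothing of how accurate either reaction energy is. Here the rule by the count of molecules leaves -22.7 kcal/mol as it stands, and the calculation gives -20.2 kcal/mol: a gap of 2.5 kcal/mol, outside that rule's margin of 1.8 kcal/mol. The class's rule on this step: -22.7 kcal/mol plus 2.1 kcal/mol gives -20.6 kcal/mol, 0.4 kcal/mol from the computed -20.2 kcal/mol, inside the class's margin of 0.4 kcal/mol; here the class's rule comes nearer.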